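In `C[c:10]1[n:9][cH:7][cH:6][n:4][n:2]1.C[C:3](C)=[CH2:1]>>C[C@:10]12[N:9]=[CH:7][C@H:6]([N:4]=[N:2]1)[C:3](C)(C)[CH2:1]2`, which bonds have to be made and broken, and where do C10-C1 and C6-C3 come in? The step drawn here, read from left to right, is a Diels-Alder reaction of an azine with an alkene or allene. Start on the left of the arrow. You have `C[c:10]1[n:9][cH:7][cH:6][n:4][n:2]1`, a ring of six atoms with three nitrogens among them, and `[CH2:1]=[C:3](C)C`, the alkene, with its double bond between C1 and C3. On the right stands a single molecule, `C[C:3]1(C)[CH2:1][C@@:10]2(C)[N:9]=[CH:7][C@@H:6]1[N:4]=[N:2]2`, a bicycle whose bridgeheads C10 and C6 are joined by three bridges of two atoms each. What is new in it? Two bonds form, C10-C1 and C6-C3, and no bond breaks in the drawing. What becomes of the alkene? C1-C3 drops to a single bond and is now one of the bridges. And the ring of the azine? C10-N2, N4-C6, C10-N9 and C7-C6 each drop to a single bond, while N2-N4 rises to a double bond and N9-C7 rises to a double bond. What sits at the reacting atoms? C10, with its methyl group, bonds to C1, the methylene end with its two hydrogens; C6, with its one hydrogen, bonds to C3, which carries two methyl groups. You will also see that the drawing fixes the configuration at both bridgeheads. A single level serves throughout, B3LYP-D3(BJ)/def2-SVP in the gas phase, for geometries and harmonic frequencies too; in this class two molecules become one; a reaction energy here is the product side's energy less the reactant side's, taken between the separate, relaxed molecules of the two sides. For this step the calculation gives a reaction energy of -12.5 kcal/mol in electronic energy and of -8.1 kcal/mol with zero-point energy: its correction is +4.4 kcal/mol. Every vibration keeps some energy even at absolute zero, its zero-point energy; one molecule made from two has more vibrations than the two had together. Leaving the class aside and counting all 22,029 computed steps in which two molecules become one, none larger than 28 non-hydrogen atoms, the median correction is +4.5 kcal/mol, four in five from +3.4 kcal/mol to +5.6 kcal/mol; where no class is known, add 4.5 kcal/mol to the electronic reaction energy and keep a margin of 1.1 kcal/mol. That count is mostly of cycloadditions, though, and a whole class of any kind can lie outside its margin. Among 586 counted steps of this class the median correction is +4.1 kcal/mol; +3.6 kcal/mol to +4.6 kcal/mol holds four in five; this step's own correction lies inside that range. The class's rule gives a further step's reaction energy with zero-point energy as its electronic reaction energy plus 4.1 kcal/mol, give or take 0.5 kcal/mol, as far as that range reaches from the median; the margins told here describe the correction's spread, not the reaction energy's accuracy. Worked on this step, the rule by the count of molecules gives -8.0 kcal/mol; computed: -8.1 kcal/mol; 0.1 kcal/mol apart, inside the count's margin of 1.1 kcal/mol. With the class's median instead, -12.5 kcal/mol plus 4.1 kcal/mol makes -8.4 kcal/mol, 0.3 kcal/mol away from the computed -8.1 kcal/mol, inside the class's margin of 0.5 kcal/mol; here the coarser rule comes nearer.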